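Let us read the drawing slowly: `CC(=O)OC[C:9]1=[CH:1][C@H:6](C)[N:5]=[N:4][CH2:3]1>>CC(=O)OC[C:9](/[CH:1]=[CH:6]\C)=[CH2:3].[N:5]#[N:4]`. We have a six-membered ring that holds two neighbouring nitrogens joined by a double bond. C6 bears a methyl group and is bonded to N5 and C1. C3 is a plain methylene, bonded to N4 and C9. C9 carries the ester side chain and has its ring double bond to C1.

Now we mark what has to change. C6-N5 breaks and C3-N4 breaks, and the two nitrogens leave as dinitrogen. C1-C9 drops to a single bond, C6-C1 rises to a double bond, and C9-C3 rises to a double bond.

The step drawn here, read from left to right, is a retro-Diels-Alder loss of dinitrogen from a 3,6-dihydropyridazine to a diene.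

From these structures the forecaster reasoned that turning the nitrogen-nitrogen double bond into a triple bond should pay, with the conjugation gained in the diene on top. The forecaster thought the loss of two carbon-nitrogen single bonds and one carbon-carbon pi bond would count against that, and it concluded that the balance should be clearly downhill. The forecaster expected dinitrogen to be only partly formed at the saddle point. It reasoned that the allylic centre C6 with its methyl group should bring the barrier down a bit.

So how high is the climb, and how far down does the step end? What follows is electronic energy at ωB97M-V/def2-TZVP on geometries from B3LYP-D3(BJ)/def2-SVP in the gas phase wherever nothing else is named, with each barrier counted from the reactant at its lowest located minimum. The calculation finds a 17.8 kcal/mol barrier in electronic energy above the reactant at its lowest located minimum at ωB97M-V/def2-TZVP//B3LYP-D3(BJ)/def2-SVP in the gas phase. The blind forecast of 31.0 kcal/mol for the barrier in electronic energy above the reactant at its lowest located minimum at ωB97M-V/def2-TZVP//B3LYP-D3(BJ)/def2-SVP in the gas phase lies 13.2 kcal/mol over the calculated value.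

Let us now keep the structures on the board and change only the method applied to them. Keeping the structures of the saddle point and of the minima on both sides as B3LYP-D3(BJ)/def2-SVP gave them, the barrier in electronic energy above the reactant at its lowest located minimum in the gas phase is 13.4 kcal/mol at B3LYP-D3(BJ)/def2-SVP, 14.1 kcal/mol at B3LYP/6-31G(d), 16.7 kcal/mol at M06-2X/6-31G(d), 18.3 kcal/mol at ωB97X-D/6-311+G(d,p) and 17.8 kcal/mol at ωB97M-V/def2-TZVP. We can take the shifts one at a time. Going from B3LYP-D3(BJ)/def2-SVP to B3LYP/6-31G(d)//B3LYP-D3(BJ)/def2-SVP, in electronic energy in the gas phase, moves the barrier, counted from the reactant at its lowest located minimum, by 0.7 kcal/mol, which counts as about the same. Next, going from B3LYP-D3(BJ)/def2-SVP to M06-2X/6-31G(d)//B3LYP-D3(BJ)/def2-SVP, in electronic energy in the gas phase, raises the barrier, counted from the reactant at its lowest located minimum, by 3.3 kcal/mol. Then, going from B3LYP-D3(BJ)/def2-SVP to ωB97X-D/6-311+G(d,p)//B3LYP-D3(BJ)/def2-SVP, in electronic energy in the gas phase, raises the barrier, counted from the reactant at its lowest located minimum, by 4.9 kcal/mol.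

That leaves the far end of the step. We write down a reaction energy in electronic energy between the minima at the two ends of the path at B3LYP-D3(BJ)/def2-SVP in the gas phase that comes to -31.3 kcal/mol. Beside it stands a reaction energy in electronic energy between the minima at the two ends of the path at ωB97M-V/def2-TZVP//B3LYP-D3(BJ)/def2-SVP in the gas phase that comes to -35.5 kcal/mol. Our list closes with a reaction energy in electronic energy between the separate, relaxed molecules of the two sides at ωB97M-V/def2-TZVP//B3LYP-D3(BJ)/def2-SVP in the gas phase that comes to -31.9 kcal/mol. The blind forecast of -43.0 kcal/mol for the reaction energy in electronic energy between the separate, relaxed molecules of the two sides at ωB97M-V/def2-TZVP//B3LYP-D3(BJ)/def2-SVP in the gas phase lies 11.1 kcal/mol under the calculated value.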